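Which bonds have to be made and broken on the way across `C[C:2]1(C)[S:3][CH:1]=[CH:8][CH:7]=[C:4]1c1cccnc1>>C[C:2](C)=[C:4](c1cccnc1)/[CH:7]=[CH:8]\[CH:1]=[S:3]`? The step drawn here, read from left to right, is a six-electron ring opening of a 2H-thiopyran, in which the bond from sulfur to the saturated ring carbon breaks, to an open-chain thiocarbonyl compound with a cis middle double bond. One bond is lost outright, and you can name it at once: S3-C2 breaks. Does a new bond appear between two atoms that were unbound? No, each of the other changes sits on a link present on both sides. S3-C1 rises to a double bond, and C2-C4 and C7-C8 each rise to a double bond as well. C4-C7 drops to a single bond, and C8-C1 drops to a single bond too. What are the two molecules, then? On the left, `C[C:2]1(C)[S:3][CH:1]=[CH:8][CH:7]=[C:4]1c1cccnc1` is a six-membered ring of one sulfur and five carbons, with S3 bonded to both C2 and C1. On the right, `C[C:2](C)=[C:4](/[CH:7]=[CH:8]\[CH:1]=[S:3])c1cccnc1` has an open backbone of six atoms, and you read it from S3 through C1, C8, C7 and C4 to C2, with sulfur at one end. What sits at the reacting atoms? C2 carries two methyl groups. C4 carries a pyridine ring, bound through the ring carbon next but one to its nitrogen. C1, C7 and C8 carry one hydrogen each. For both reaction energies the reactant side's energy is taken off the product side's: a difference between the reactant and the product, each at its lowest located minimum; energies, geometries and harmonic frequencies alike come from B3LYP-D3(BJ)/def2-SVP, gas phase; the class is one in which one molecule becomes another; 298.15 K, every species an ideal gas at 1 atm. This step's reaction energy: 15.3 kcal/mol in electronic energy, 11.9 kcal/mol in free energy; the correction is -3.4 kcal/mol. Zero-point energy and thermal enthalpy give -0.1 kcal/mol of the correction, the entropy term -3.3 kcal/mol. Leaving the class aside and counting all 14,077 computed steps in which one molecule becomes another, none larger than 26 non-hydrogen atoms, around a median of 0.0 kcal/mol, four in five of the corrections lie from -1.7 kcal/mol to +2.8 kcal/mol; so a step of no known class is estimated by its electronic reaction energy unchanged, with 2.8 kcal/mol as the margin. Narrowed to this class (290 counted steps) the median correction is -2.8 kcal/mol and four in five fall between -3.5 kcal/mol and -2.0 kcal/mol; this step's own correction lies inside that range. On a further step of the class the estimate of the reaction energy in free energy is its electronic reaction energy less 2.8 kcal/mol, give or take 0.8 kcal/mol (how far that range reaches from its median); a margin here is on the correction alone, not on the reaction energy's own accuracy. Worked on this step, the rule by the count of molecules keeps 15.3 kcal/mol; computed: 11.9 kcal/mol; 3.4 kcal/mol apart, outside the count's margin of 2.8 kcal/mol. The class's rule on this step: 15.3 kcal/mol less 2.8 kcal/mol gives 12.5 kcal/mol, 0.6 kcal/mol from the computed 11.9 kcal/mol, inside the class's margin of 0.8 kcal/mol; on this step the class's rule is the closer of the two.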